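In `C[C:7](C)=[CH2:6].N#[C:3]/[C:4](CN)=[N:1]\[H]>>NC[C:4]#[N:1].C[C:7](C)([C:3]#N)[CH3:6]` I have to make C6-H1 and C7-C3, and I have to break H1-N1 and C3-C4. That is two bonds formed and two broken. I read the left side now. H1 sits on N1. C3, the carbon of a cyano group, sits on C4. So H1 goes to C6, and the cyano group goes to C7. C7-C6 drops to a single bond. C4-N1 is drawn double on the left and triple on the right. The products are `N#CCN` and `CC(C)(C)C#N`.

This is one reaction step. At its saddle point the reacting atoms form a ring of six atoms: C7, C6, H1, N1, C4 and C3. That saddle point and the minima on both sides were optimised at B3LYP-D3(BJ)/def2-SVP in the gas phase. Every other level here is a single point on those structures.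

Two questions are open. How high is the barrier at each level? What is the reaction energy at each level?

I need an energy now. Barriers are counted from the separated molecules; unless something else is named they are given in electronic energy, in the gas phase, at B3LYP-D3(BJ)/def2-SVP. I start with the level of the geometry. The calculation gives a 39.2 kcal/mol barrier in electronic energy above the separated molecules at B3LYP-D3(BJ)/def2-SVP in the gas phase. For the whole step I write down a reaction energy of -15.8 kcal/mol in electronic energy between the separate, relaxed molecules of the two sides at B3LYP-D3(BJ)/def2-SVP in the gas phase.

Now I keep the structures and turn to the next level. The basis set stays the same in this move. This single point brings a 46.5 kcal/mol barrier in electronic energy above the separated molecules at B3LYP/def2-SVP//B3LYP-D3(BJ)/def2-SVP in the gas phase. For the whole step I note a reaction energy of -15.0 kcal/mol in electronic energy between the separate, relaxed molecules of the two sides at B3LYP/def2-SVP//B3LYP-D3(BJ)/def2-SVP in the gas phase. Going from B3LYP-D3(BJ)/def2-SVP to B3LYP/def2-SVP//B3LYP-D3(BJ)/def2-SVP, in electronic energy in the gas phase, raises the barrier, counted from the separated molecules, by 7.3 kcal/mol.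

One level remains. I keep the structures again, with a new functional and a new basis set. That single point brings a 51.4 kcal/mol barrier in electronic energy above the separated molecules at ωB97M-V/def2-TZVP//B3LYP-D3(BJ)/def2-SVP in the gas phase. For the whole step I note a reaction energy of -20.6 kcal/mol in electronic energy between the separate, relaxed molecules of the two sides at ωB97M-V/def2-TZVP//B3LYP-D3(BJ)/def2-SVP in the gas phase. Going from B3LYP-D3(BJ)/def2-SVP to ωB97M-V/def2-TZVP//B3LYP-D3(BJ)/def2-SVP, in electronic energy in the gas phase, raises the barrier, counted from the separated molecules, by 12.2 kcal/mol.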